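A: The forecaster could see the two drawn structures, the list of bonds that change, and the level and medium of the calculation. It saw no energy, no distance and no bond order. Here is the step: `CC(N)(N)[N@+:1]1(N)[N-:9][N:8]1C>>CC(N)(N)[N:1](N)/[N:9]=[N:8]/C`.

B: Read the reactant for me.

A: The reactant `C[N:8]1[N-:9][N@@+:1]1(N)C(C)(N)N` holds a ring of three nitrogen atoms, N1, N8 and N9. N1 carries a formal positive charge, an amino group and a carbon that bears a methyl group and two amino groups. N9 carries the formal negative charge and has only its two ring bonds. N8 bears a methyl group.

B: And the product?

A: The product `C/[N:8]=[N:9]/[N:1](N)C(C)(N)N` is an open chain without formal charges. N1-N8 breaks, and N9-N8 rises to a double bond.

B: What did the forecaster make of that?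

A: The forecaster reasoned that opening the small ring, cancelling the two formal charges and making a nitrogen-nitrogen double bond should all put the product below the reactant. It thought the breaking bond would be weak from the beginning, given the positive charge on N1 and the lone pairs next to the anionic centre. The forecaster argued that the amino groups could support N1 as it becomes neutral. It expected the methyl group on N8 to be no obstacle.

B: What would that mean for the saddle point?

A: With such a driving force, the forecaster expected a low barrier. It expected an early transition state, with the breaking bond only moderately stretched.

B: Now the calculation. Geometry before energies, please.

A: The calculation gives an N1-N8 distance of 1.79 Å at the transition state.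

B: What do bond order and charge mean in what comes next?

A: A word on that: the charges are IAO charges and the bond orders are of Wiberg's kind, in the IAO basis, at B3LYP-D3(BJ)/def2-SVP on the data set's geometries. The calculation finds an N1-N8 bond order of 0.59 at the transition state and an N9-N8 bond order of 1.15. On the breaking bond: N1-N8 has made 46% of its change in bond order. The two atoms of that bond carry 0.15 e on N1 and -0.16 e on N8.

B: How are the energies counted?

A: By this convention: energies are given in electronic energy at B3LYP-D3/TZVP in the gas phase, unless something else is named, and a barrier is counted from the reactant as the data set optimised it on its own. The energies are the RGD1 data set's own, at B3LYP-D3/TZVP; the set assigned the saddle point to this reaction with a trained classifier and reports no path followed from it at a DFT level; bond orders and charges are ours, at B3LYP-D3(BJ)/def2-SVP on the data set's geometries.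

B: How high is the climb?

A: The calculation gives a barrier of 10.6 kcal/mol in electronic energy at B3LYP-D3/TZVP in the gas phase (above the reactant as the data set optimised it on its own).

B: And the two sides against each other?

A: The calculation gives a reaction energy in electronic energy at B3LYP-D3/TZVP in the gas phase (between the molecules of the two sides, each as the data set optimised it on its own) that comes to -69.8 kcal/mol. For the way back it gives an 80.4 kcal/mol reverse barrier in electronic energy at B3LYP-D3/TZVP in the gas phase (above the product as the data set optimised it on its own).

B: Then the verdicts, item by item. The barrier?

A: On the barrier: the blind forecast of 9.0 kcal/mol for the barrier in electronic energy at B3LYP-D3/TZVP in the gas phase (above the reactant as the data set optimised it on its own) was 1.6 kcal/mol too low, which counts as a hit.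

B: The breaking bond?

A: On its length: the blind forecast of 1.95 Å for N1-N8 at the transition state was 0.16 Å too long.

B: And the position of the saddle point?

A: On the position: the blind forecast that the transition state would be early does not hold: the transition state is central.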